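What sits at the reacting atoms? In `[CH:3]#[N+:9][O-:2]`, C3 bears one hydrogen and a triple bond to N9; N9 carries the formal positive charge and O2, bonded to it, the formal negative one. In `FC(F)(F)[C:8]#[N:6]`, C8 bears the trifluoromethyl group and a triple bond to N6.

What stands on the product side? One molecule, `FC(F)(F)[c:8]1[o:2][n:9][cH:3][n:6]1`, a neutral ring of five atoms in which the labelled atoms of both reactants are joined.

As drawn, from left to right, this step is a 1,3-dipolar cycloaddition of a nitrile oxide to a cyano group.

Which bonds are new? C3-N6 forms between the carbon end of the first molecule and the nitrogen of the cyano group, and O2-C8 forms between the oxygen and the cyano carbon. These two bonds close the ring, and no bond breaks.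

What becomes of the triple bonds and the formal charges? C3-N9 and N6-C8, each triple on the reactant side, are drawn double in the ring. The formal charges on N9 and O2 are gone from the product as drawn.

Each reaction energy is the difference between the separate, relaxed molecules of the two sides: what the product side has, less what the reactant side has; in this class two molecules become one; geometries, harmonic frequencies and energies are all computed at B3LYP-D3(BJ)/def2-SVP in the gas phase; each species counts as an ideal gas at 1 atm, 298.15 K. This step's reaction energy is -58.4 kcal/mol in electronic energy and -42.9 kcal/mol in free energy: a correction of +15.5 kcal/mol. By itself the entropy term is +11.9 kcal/mol: of two molecules' translation and rotation only one molecule's is left in the product; the rest of the correction, +3.6 kcal/mol, is zero-point energy and thermal enthalpy.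

Taking every class together, over 22,021 computed steps in which two molecules become one, none larger than 28 non-hydrogen atoms, the correction has a median of +18.1 kcal/mol, and four in five lie between +16.1 kcal/mol and +19.7 kcal/mol; so a step of no known class is estimated by its electronic reaction energy plus 18.1 kcal/mol, with 2.0 kcal/mol as the margin. The margin is too narrow for some kinds of joining, though, whose correction is only about 15 kcal/mol.

The 66 steps counted for this class have their median correction at +17.4 kcal/mol, and four in five of the corrections lie between +16.2 kcal/mol and +18.4 kcal/mol; this step's own correction lies under that range. The finer rule puts the reaction energy in free energy of a further step of the class at its electronic reaction energy plus 17.4 kcal/mol, margin 1.2 kcal/mol (how far that range reaches from its median); it is the correction's spread that the margin measures: how accurate the reaction energy is at this level is another matter.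

Here the rule by the count of molecules yields -40.3 kcal/mol and the calculation -42.9 kcal/mol: a gap of 2.6 kcal/mol, outside that rule's margin of 2.0 kcal/mol. The class's rule on this step: -58.4 kcal/mol plus 17.4 kcal/mol gives -41.0 kcal/mol, 1.9 kcal/mol from the computed -42.9 kcal/mol, outside the class's margin of 1.2 kcal/mol; on this step the class's rule is the closer of the two.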